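Look first at what sits on the reacting atoms. In `COC[CH2:1][Br:6]` the carbon C1 carries bromine Br6, two hydrogens and one carbon neighbour, and that neighbour bears the methoxy oxygen. The partner is the azide anion `[N-:8]=[N+:2]=[N-:5]`, with a formal negative charge on each end nitrogen. What has to happen? The N8-C1 bond forms and the C1-Br6 bond breaks, which leaves `COCCN=[N+]=[N-]` and `[Br-]`.

How high would you put the climb from the drawings alone? The forecaster reasoned that the ether oxygen on the carbon next to C1 pulls electron density away inductively, and it reasoned, mistakenly, that this should ease the attack slightly; in solution such an oxygen usually slows the attack. It thought that the oxygen would leave the rear approach to C1 open, so the substrate should behave like a plain primary bromide. The forecaster judged azide to be a compact, soft nucleophile that should pay only a slight desolvation cost, and it thought bromide would leave readily. For the reaction energy, the forecaster argued that one anion is traded for another of like size, so that solvation should change hardly at all. It expected the driving force to come from a stronger bond to nitrogen replacing the bond to bromine, while the azide would give up some of its delocalisation.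

Now you need a convention, and here it is: what follows is electronic energy at ωB97M-V/def2-TZVP on geometries from B3LYP-D3(BJ)/ma-def2-SVP (with p functions on hydrogen) in a conductor-like polarizable continuum model of acetonitrile wherever nothing else is named, with each barrier counted from the separated molecules; the geometries were optimised in that medium too. For this saddle point the calculation yields a barrier of 17.1 kcal/mol in electronic energy above the separated molecules at ωB97M-V/def2-TZVP//B3LYP-D3(BJ)/ma-def2-SVP (with p functions on hydrogen) in a conductor-like polarizable continuum model of acetonitrile. On the height of the climb, the blind forecast of 20.0 kcal/mol for the barrier in electronic energy above the separated molecules at ωB97M-V/def2-TZVP//B3LYP-D3(BJ)/ma-def2-SVP (with p functions on hydrogen) in a conductor-like polarizable continuum model of acetonitrile came out 2.9 kcal/mol too high. The blind forecast of -15.0 kcal/mol for the reaction energy in electronic energy between the separate, relaxed molecules of the two sides at ωB97M-V/def2-TZVP//B3LYP-D3(BJ)/ma-def2-SVP (with p functions on hydrogen) in a conductor-like polarizable continuum model of acetonitrile came out 8.2 kcal/mol too high.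

Which other numbers can carry the name barrier? Walk through the kinds of energy. With vibrations at rest included, going from electronic energy to electronic energy with zero-point energy at B3LYP-D3(BJ)/ma-def2-SVP (with p functions on hydrogen) in a conductor-like polarizable continuum model of acetonitrile moves the barrier, counted from the separated molecules, by 0.0 kcal/mol, which counts as about the same. One step further, going from electronic energy to enthalpy at B3LYP-D3(BJ)/ma-def2-SVP (with p functions on hydrogen) in a conductor-like polarizable continuum model of acetonitrile moves the barrier, counted from the separated molecules, by 0.0 kcal/mol, which counts as about the same. Then comes the free energy, where going from electronic energy to free energy (harmonic, 1 atm) at B3LYP-D3(BJ)/ma-def2-SVP (with p functions on hydrogen) in a conductor-like polarizable continuum model of acetonitrile raises the barrier, counted from the separated molecules, by 8.6 kcal/mol. What is the treatment of low modes after Grimme? Each vibration's entropy is placed between that of a harmonic oscillator and that of a free rotor, closer to the rotor the softer the vibration is, while zero-point energy and enthalpy stay harmonic. With that treatment and the standard state of one molar, you obtain a barrier of 24.7 kcal/mol in free energy (low modes after Grimme, 1 M) above the separated molecules at ωB97M-V/def2-TZVP//B3LYP-D3(BJ)/ma-def2-SVP (with p functions on hydrogen) in a conductor-like polarizable continuum model of acetonitrile.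

What do other levels say on the same geometries? Side by side, the barrier in electronic energy above the separated molecules in a conductor-like polarizable continuum model of acetonitrile, always with the saddle point and the minima on both sides as optimised at B3LYP-D3(BJ)/ma-def2-SVP (with p functions on hydrogen), comes to 13.8 kcal/mol at B3LYP-D3(BJ)/ma-def2-SVP (with p functions on hydrogen), 12.7 kcal/mol at B3LYP-D3(BJ)/def2-TZVP, 17.1 kcal/mol at M06-2X/def2-TZVP and 17.1 kcal/mol at ωB97M-V/def2-TZVP. The medium comes at the end: going from the gas phase to a conductor-like polarizable continuum model of dichloromethane at B3LYP-D3(BJ)/ma-def2-SVP (with p functions on hydrogen), both on the geometries optimised in a conductor-like polarizable continuum model of acetonitrile, in electronic energy, raises the barrier, counted from the separated molecules, by 16.2 kcal/mol. For the medium of the geometries themselves, going from the gas phase to a conductor-like polarizable continuum model of acetonitrile at B3LYP-D3(BJ)/ma-def2-SVP (with p functions on hydrogen), both on the geometries optimised in a conductor-like polarizable continuum model of acetonitrile, in electronic energy, raises the barrier, counted from the separated molecules, by 17.6 kcal/mol. And for the third medium, going from the gas phase to a conductor-like polarizable continuum model of water at B3LYP-D3(BJ)/ma-def2-SVP (with p functions on hydrogen), both on the geometries optimised in a conductor-like polarizable continuum model of acetonitrile, in electronic energy, raises the barrier, counted from the separated molecules, by 17.9 kcal/mol.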